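For the step `C1CCC([C@@H:2]([CH:7]=[CH2:3])[S:8][C:6]#[N:9])C1>>C1CCC(/[CH:2]=[CH:7]/[CH2:3][N:9]=[C:6]=[S:8])C1`, which bonds change, how long are the changing bonds at the transition state, where does that transition state lie on the path, and how high is the barrier?

On seeing the structures, the forecaster thought that the cyano nitrogen would be a good nucleophilic end and that the carbon-sulfur bond to a secondary carbon would be weak and long.

Read from the drawing, S8 sits on C2, which also carries the cyclopentane ring and the vinyl carbons C7 and C3. C6 is the carbon of the cyano group on S8, with N9 at its far end. The drawn product has N9 on C3, C6 between N9 and S8, and the cyclopentane ring on a trans alkene. So N9-C3 forms, S8-C2 breaks, C7-C3 drops to a single bond and C2-C7 rises to a double bond. Across the cyano unit, C6-S8 rises to a double bond, and N9-C6 goes from triple to double. Traced through the reacting atoms, C2, C7, C3, N9, C6 and S8 make a ring of six atoms at the transition state.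

As drawn, from left to right, this step is a [3,3]-sigmatropic rearrangement of an allylic cyanate or thiocyanate to an isocyanate or isothiocyanate.

The forecaster reasoned that the long carbon-sulfur bond and the linear thiocyanate unit would hold the barrier below that of an all-carbon analogue. It reasoned that the isothiocyanate product should be considerably more stable than the thiocyanate, which should ease the climb. The forecaster expected S8-C2 to be strongly stretched at the transition state. It reasoned that N9-C3 should still be long there, since the cyano nitrogen would have to approach closely for bonding to begin. The forecaster judged that both partial bonds would be comparably developed and that the transition state would be central.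

Now the lengths, beginning with the carbon-sulfur bond. Along the path the calculation has S8-C2 at 1.89 Å at the reactant end of the path and S8-C2 at 2.66 Å at the transition state. The forecast of 2.40 Å for S8-C2 proved 0.26 Å too short.

Then the carbon-nitrogen bond. The optimised saddle structure has N9-C3 at 2.18 Å. The forecast of 2.20 Å for N9-C3 proved 0.02 Å too long, which counts as a hit. Next along the path comes N9-C3 at 1.43 Å at the product end of the path.

To see how the electrons are shared out, bond orders and charges help. The bond orders are of Wiberg's kind, in the IAO basis and the charges are IAO charges, at B3LYP-D3(BJ)/def2-SVP. The forming and the breaking bond show an N9-C3 bond order of 0.28 at the transition state and an S8-C2 bond order of 0.29. Along the carbon chain stand a C2-C7 bond order of 1.48 and a C7-C3 bond order of 1.47. In the thiocyanate unit stand a C6-S8 bond order of 1.51 and an N9-C6 bond order of 2.42. For the sulfur, the path leads from a charge of 0.20 e on S8 at the reactant end of the path to a charge of -0.04 e on S8 at the transition state. For the nitrogen, it leads from a charge of -0.23 e on N9 at the reactant end of the path to a charge of -0.31 e on N9 at the transition state.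

How far has each bond gone? N9-C3 has covered 28% of the way to its product bond order, and S8-C2 has covered 68% of the way to its product bond order. Side by side, at the transition state, S8-C2 is further along than N9-C3. On average the two forming and breaking bonds stand at 48% of their change in bond order at the transition state. The blind forecast that the transition state would be central holds: the saddle point is central.

Last, the energy. The setting, unless another is named: electronic energy, ωB97M-V/def2-TZVP//B3LYP-D3(BJ)/def2-SVP, the gas phase, with a barrier measured from the minimum at the reactant end of the path. The calculation finds a reaction energy that comes to -3.9 kcal/mol in electronic energy between the minima at the two ends of the path at ωB97M-V/def2-TZVP//B3LYP-D3(BJ)/def2-SVP in the gas phase.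

Now the climb. Level after level on the same structures (the saddle point and the minima on both sides, from B3LYP-D3(BJ)/def2-SVP), the barrier in electronic energy above the minimum at the reactant end of the path in the gas phase reads 16.0 kcal/mol at B3LYP-D3(BJ)/def2-SVP, 15.6 kcal/mol at B3LYP/6-31G(d), 16.5 kcal/mol at B3LYP-D3(BJ)/def2-TZVP, 19.9 kcal/mol at PBE0-D3(BJ)/def2-TZVP and 24.7 kcal/mol at ωB97M-V/def2-TZVP. The blind forecast of 24.0 kcal/mol for the barrier in electronic energy above the minimum at the reactant end of the path at ωB97M-V/def2-TZVP//B3LYP-D3(BJ)/def2-SVP in the gas phase proved 0.7 kcal/mol too low, which counts as a hit.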